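We write the two sides on the board, `CC[S@:9](=O)COC.C[C:1](=[O:2])[O:3][OH:6]>>CC[S@:9](=O)(COC)=[O:6].C[C:1]([OH:2])=[O:3]`, and look at what sits on the reacting atoms. S9 carries an ethyl group, a methoxymethyl group and one oxygen. On the other molecule, O6 carries H6 and is joined to O3, and O3 sits on C1, which also carries O2 and a methyl group. Reading across the arrow, S9-O6 forms and H6-O2 forms, while O6-H6 breaks and O6-O3 breaks. On the carbon, C1-O2 drops to a single bond and O3-C1 rises to a double bond.

As drawn, from left to right, this step is an oxidation of a sulfoxide to a sulfone by a peracid. The barrier is computed for the neutral sulfoxide and the neutral peracid in the gas phase, so it gives no rate, and this step alone does not show how a sulfoxide compares with its sulfide.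

Now let us put the open questions up. How high is the saddle point between these two sides? Does that height stay put when we change the kind of energy? And from which zero do we count it?

We fix our convention here: energies are given in electronic energy at ωB97M-V/def2-TZVP//B3LYP-D3(BJ)/def2-SVP in the gas phase, unless something else is named, and a barrier is counted from the separated molecules. With the bare electronic energy, the calculation finds a barrier in electronic energy above the separated molecules at ωB97M-V/def2-TZVP//B3LYP-D3(BJ)/def2-SVP in the gas phase that comes to 16.8 kcal/mol. Zero-point energy comes next, and we write down a barrier in electronic energy with zero-point energy above the separated molecules at ωB97M-V/def2-TZVP//B3LYP-D3(BJ)/def2-SVP in the gas phase that comes to 16.6 kcal/mol. Enthalpy then brings us a barrier in enthalpy above the separated molecules at ωB97M-V/def2-TZVP//B3LYP-D3(BJ)/def2-SVP in the gas phase that comes to 16.8 kcal/mol. Turning to free energy, we have a barrier in free energy (harmonic, 1 atm) above the separated molecules at ωB97M-V/def2-TZVP//B3LYP-D3(BJ)/def2-SVP in the gas phase that comes to 27.5 kcal/mol.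

Let us also treat the soft vibrations differently. The treatment of low modes after Grimme places each vibration's entropy between that of a harmonic oscillator and that of a free rotor, closer to the rotor the softer the vibration, while zero-point energy and enthalpy stay harmonic. This treatment yields a barrier in free energy (low modes after Grimme, 1 atm) above the separated molecules at ωB97M-V/def2-TZVP//B3LYP-D3(BJ)/def2-SVP in the gas phase that comes to 29.1 kcal/mol.

The standard state is the remaining entry in our column. The harmonic treatment now has a barrier in free energy (harmonic, 1 M) above the separated molecules at ωB97M-V/def2-TZVP//B3LYP-D3(BJ)/def2-SVP in the gas phase that comes to 25.6 kcal/mol. Grimme's treatment now has a barrier in free energy (low modes after Grimme, 1 M) above the separated molecules at ωB97M-V/def2-TZVP//B3LYP-D3(BJ)/def2-SVP in the gas phase that comes to 27.2 kcal/mol.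

So far, every count starts from the separated molecules. The two partners also form a complex, and that minimum at the reactant end of the path is a starting point of its own. Taking this zero, we read a barrier in electronic energy above the complex of the two partners at ωB97M-V/def2-TZVP//B3LYP-D3(BJ)/def2-SVP in the gas phase that comes to 21.8 kcal/mol. The matching free-energy entry is a barrier in free energy (low modes after Grimme, 1 M) above the complex of the two partners at ωB97M-V/def2-TZVP//B3LYP-D3(BJ)/def2-SVP in the gas phase that comes to 21.2 kcal/mol.

How far apart do the two zeros lie? Counted from the complex of the two partners the barrier in electronic energy at B3LYP-D3(BJ)/def2-SVP in the gas phase is 8.4 kcal/mol higher than counted from the separated molecules. One caution: in a basis of this size each partner borrows the other's basis functions once the two are close, which lowers the complex and the transition state by a few kcal/mol against the separated molecules (basis-set superposition).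

Where does the step lead? The step has a reaction energy of -63.5 kcal/mol in electronic energy between the minima at the two ends of the path at B3LYP-D3(BJ)/def2-SVP in the gas phase. The path has a reaction energy of -77.3 kcal/mol in electronic energy between the minima at the two ends of the path at ωB97M-V/def2-TZVP//B3LYP-D3(BJ)/def2-SVP in the gas phase.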